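Two bonds have to be made and one has to be broken in `N[C:5](=O)[O:6]O.C[CH:3]=[CH2:7]>>C[C@H:3]([O:6]O)[CH2:7][C:5](N)=O`: C7-C5 and C3-O6 form, C5-O6 breaks, and C3-C7 drops to a single bond.

Take the partners one at a time. In `N[C:5](=O)[O:6]O`, C5 carries an amino group and a carbonyl oxygen, and its third neighbour is O6, which holds a second oxygen with a hydrogen on it. In `[CH2:7]=[CH:3]C`, C3 carries the methyl group and C7 is the methylene end of the double bond. In `C[C@@H:3]([CH2:7][C:5](N)=O)[O:6]O`, C3 carries the methyl group and O6, and O6 still holds its second oxygen. C7 is now a methylene link between C3 and C5, and C5 has kept the amino group and the carbonyl oxygen. C5 ends up joined to C7 and O6 to C3, so the two atoms parted at C5-O6 add to the two ends of C3-C7, with C5 going to the methylene end and O6 to the end that bears the methyl group.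

C5, O6, C3 and C7 are the reacting atoms, and at the transition state they form a ring of four atoms. Does the change run through one stage or through several? The path has a single stage.

Two conventions are needed for what comes next. What follows is electronic energy at B3LYP-D3(BJ)/def2-SVP in the gas phase wherever nothing else is named, with each barrier counted from the complex of the two partners. Likewise, by bond order is meant the Wiberg bond order in the IAO basis, by charge the IAO charge.

The atoms to watch along the path are the pairs C7-C5, C3-O6 and C5-O6. Here is where they stand at the opening of the stretch: at 2% of the stretch of the path in which the bonds change the electronic energy at B3LYP-D3(BJ)/def2-SVP in the gas phase is 21.7 kcal/mol above the complex of the two partners, with C7-C5 at 2.55 Å (bond order 0.03), C3-O6 at 2.39 Å (0.02), C5-O6 at 1.40 Å (0.92).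

Where on this stretch does the transition state lie? The transition state lies at 43% of the stretch of the path in which the bonds change. Judged by how far the bond changes have come, the transition state is central.

How high does it stand? The saddle point comes out with a barrier of 55.1 kcal/mol in electronic energy above the complex of the two partners at B3LYP-D3(BJ)/def2-SVP in the gas phase. Beside it stands a barrier of 57.4 kcal/mol in electronic energy above the complex of the two partners at ωB97M-V/def2-TZVP//B3LYP-D3(BJ)/def2-SVP in the gas phase.

Which of the two new bonds has come further at the transition state? At the transition state, C3-O6 is less advanced than C7-C5.

And where does each of the three bonds reach the midpoint of its change? C7-C5 reaches half of its change at 44% of the stretch of the path in which the bonds change; C3-O6 reaches half of its change at 52% of that stretch; C5-O6 reaches half of its change at 50% of that stretch.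

Beyond the transition state the same three pairs of atoms are worth a second look: what are their lengths and bond orders, and what is the energy there? At 49% of the stretch of the path in which the bonds change the electronic energy at B3LYP-D3(BJ)/def2-SVP in the gas phase is 53.6 kcal/mol above the complex of the two partners, with C7-C5 at 1.84 Å (bond order 0.59), C3-O6 at 1.97 Å (0.42), C5-O6 at 1.67 Å (0.54). At 49% of that stretch the path is not yet at its end: the energy there lies 67.0 kcal/mol above the minimum at the product end of the path. The calculation gives a reaction energy of -13.4 kcal/mol in electronic energy between the minima at the two ends of the path at B3LYP-D3(BJ)/def2-SVP in the gas phase.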